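Start with the groups on the reacting atoms in this step: `CCOC(=O)c1ccc(/[N:2]=[CH:1]/[C:9](C)=[N+:6]=[N-:5])cc1>>CCOC(=O)c1ccc(-[n:2]2[cH:1][c:9](C)[n:6][n:5]2)cc1`. The step drawn here, read from left to right, is a ring closure of an alpha-diazoimine to a 1,2,3-triazole.

What do you see on the left? The reactant is an open chain. At one end stands N2, the imine nitrogen, which carries a benzene ring; that ring bears an ethyl ester group in the para position. N2 is joined by a double bond to C1, the imine carbon, and C1 has one hydrogen. Next to C1 comes C9, which bears a methyl group and the diazo group. In that diazo group, N6 is the inner nitrogen, with a formal positive charge, and N5 is the end nitrogen, with a formal negative charge.

What do you see on the right? The product is a ring of five members, three nitrogens and two carbons, and it carries no formal charges.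

Which bond is new? N2-N5 forms, and this one bond closes the ring: the end nitrogen of the diazo group is now bonded to the imine nitrogen. Which bonds are gone? As drawn, no atom leaves the molecule and no bond breaks. What changes in the bonds that remain? Draw the ring with localised bonds and you can read it off. N2-C1 drops to a single bond. C1-C9 rises to a double bond. C9-N6 drops to a single bond.

Each reaction energy is the difference between the minima at the two ends of the path: what the product side has, less what the reactant side has; energies, geometries and harmonic frequencies alike come from B3LYP-D3(BJ)/def2-SVP, gas phase; in this class one molecule becomes another. A correction of +2.0 kcal/mol leads from this step's reaction energy of -20.2 kcal/mol in electronic energy to -18.2 kcal/mol with zero-point energy. The correction is a change in zero-point energy, the energy that every vibration keeps even at absolute zero: as many molecules leave as entered, and what changes is how stiff the vibrations are. Taking every class together, over 550 computed steps in which one molecule becomes another, none larger than 23 non-hydrogen atoms, the corrections have their median at +0.3 kcal/mol; -1.0 kcal/mol to +2.1 kcal/mol holds four in five; so a step of no known class is estimated by its electronic reaction energy unchanged, with 1.8 kcal/mol as the margin. In this one class 38 steps are counted: median correction +2.0 kcal/mol, four fifths of them between +2.0 kcal/mol and +2.2 kcal/mol; this step's own correction lies at the lower end of that range. The finer rule puts the reaction energy with zero-point energy of a further step of the class at its electronic reaction energy plus 2.0 kcal/mol, margin 0.2 kcal/mol, that range's farthest reach from its median; the margins told here describe the correction's spread, not the reaction energy's accuracy. On this step the coarser rule adds nothing: -20.2 kcal/mol against -18.2 kcal/mol computed, 2.0 kcal/mol apart, outside the coarser rule's margin of 1.8 kcal/mol. The class's rule on this step: -20.2 kcal/mol plus 2.0 kcal/mol gives -18.2 kcal/mol, which is the computed value to the tenth; of the two the class's rule lands nearer.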